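Look at the ring of atoms in which the bonds change, and read it off the reaction as drawn: `CC[CH:2]=[N+:8]=[N-:9].CC(=O)OC[C:4]#[C:5]C>>CC[C@H:2]1[N:8]=[N:9][C:4](COC(C)=O)=[C:5]1C`. At the saddle point the reacting atoms form a ring of five atoms: C2, N8, N9, C4 and C5. What do you see on them? C2 carries the ethyl group, C4 carries a methylene with the ester group on it, and C5 carries a methyl group. Which bonds must change? Two bonds form, C2-C5 and N9-C4. C2-N8 drops to a single bond, and C5-C4, drawn triple on the left, is drawn double on the right.

The step drawn here, read from left to right, is a 1,3-dipolar cycloaddition of a diazo compound to an alkyne.

The saddle point and the minima on both sides were optimised at B3LYP-D3(BJ)/def2-SVP, and every other level you meet today is a single point on those structures. So two questions are open. How high is the barrier over this ring, and how far does that number differ from level to level?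

For a start, energies are given in electronic energy at B3LYP-D3(BJ)/def2-SVP in the gas phase and a barrier is counted from the separated molecules, unless something else is named. The calculation gives the step a 10.9 kcal/mol barrier in electronic energy above the separated molecules at B3LYP-D3(BJ)/def2-SVP in the gas phase. Swap the basis set and you read a 13.1 kcal/mol barrier in electronic energy above the separated molecules at B3LYP-D3(BJ)/def2-TZVP//B3LYP-D3(BJ)/def2-SVP in the gas phase. Back on the first basis set, with another functional, the saddle point has a 10.6 kcal/mol barrier in electronic energy above the separated molecules at PBE0-D3(BJ)/def2-SVP//B3LYP-D3(BJ)/def2-SVP in the gas phase. A different pairing of functional and basis set brings a 12.6 kcal/mol barrier in electronic energy above the separated molecules at M06-2X/6-31G(d)//B3LYP-D3(BJ)/def2-SVP in the gas phase. The last name on your list comes with a 14.1 kcal/mol barrier in electronic energy above the separated molecules at ωB97M-V/def2-TZVP//B3LYP-D3(BJ)/def2-SVP in the gas phase.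

What about the two ends of the step? Here you start from a reaction energy that comes to -59.6 kcal/mol in electronic energy between the separate, relaxed molecules of the two sides at B3LYP-D3(BJ)/def2-SVP in the gas phase. The swapped basis set brings a reaction energy that comes to -53.5 kcal/mol in electronic energy between the separate, relaxed molecules of the two sides at B3LYP-D3(BJ)/def2-TZVP//B3LYP-D3(BJ)/def2-SVP in the gas phase. Next in the list stands a reaction energy that comes to -67.8 kcal/mol in electronic energy between the separate, relaxed molecules of the two sides at PBE0-D3(BJ)/def2-SVP//B3LYP-D3(BJ)/def2-SVP in the gas phase. After that you read a reaction energy that comes to -65.2 kcal/mol in electronic energy between the separate, relaxed molecules of the two sides at M06-2X/6-31G(d)//B3LYP-D3(BJ)/def2-SVP in the gas phase. The list closes with a reaction energy that comes to -62.3 kcal/mol in electronic energy between the separate, relaxed molecules of the two sides at ωB97M-V/def2-TZVP//B3LYP-D3(BJ)/def2-SVP in the gas phase.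

Now return to the barrier. How far does each level stand from the level of the geometry? Take them in the order you have just heard. For the swapped basis set, set against B3LYP-D3(BJ)/def2-SVP, B3LYP-D3(BJ)/def2-TZVP//B3LYP-D3(BJ)/def2-SVP raises the barrier, counted from the separated molecules, by 2.2 kcal/mol; both barriers are in electronic energy in the gas phase. With the other functional on the first basis set, set against B3LYP-D3(BJ)/def2-SVP, PBE0-D3(BJ)/def2-SVP//B3LYP-D3(BJ)/def2-SVP moves the barrier, counted from the separated molecules, by 0.3 kcal/mol: the two values count as about the same; both barriers are in electronic energy in the gas phase. Next, set against B3LYP-D3(BJ)/def2-SVP, M06-2X/6-31G(d)//B3LYP-D3(BJ)/def2-SVP raises the barrier, counted from the separated molecules, by 1.7 kcal/mol; both barriers are in electronic energy in the gas phase. And for the last name, set against B3LYP-D3(BJ)/def2-SVP, ωB97M-V/def2-TZVP//B3LYP-D3(BJ)/def2-SVP raises the barrier, counted from the separated molecules, by 3.2 kcal/mol; both barriers are in electronic energy in the gas phase.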